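`Cl[C:2]1=[CH:5][C@H:8]2CC[C@@H:4]1[C:1]2=[O:6]`

I look at the drawing and take the atoms in turn. A chlorine sits on C2. C2 carries a double bond to C5. C4 is bonded to C2, and C8 is bonded to C5. A carbonyl carbon, C1 with its oxygen O6, bridges C4 and C8. Two methylene groups link C4 and C8 on the other side. So the molecule is a ring of six carbons with a ketone bridge across it.

Now the step itself. The products are `[C-:1]#[O+:6]` and `Cl[C:2]1=[CH:4]CC[CH:8]=[CH:5]1`. C8-C1 breaks. C4-C1 breaks. The bridge is gone, and C1 leaves with O6 as carbon monoxide. C8-C5 rises to a double bond. C2-C4 rises to a double bond. C5-C2 drops to a single bond. C1-O6 rises to a triple bond. What stays behind is a six-membered ring with two double bonds, and the chlorine remains on C2.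

I fix where the geometries come from. The saddle point and the minima on both sides were optimised at B3LYP-D3(BJ)/def2-SVP. Every other level here is a single point on those geometries. So I have three questions. How high is the barrier at the geometry's own level? What does each other level give for this same saddle point? How far does each of those numbers stand from the first?

Barriers are counted from the reactant at its lowest located minimum; unless something else is named they are given in electronic energy, in the gas phase, at B3LYP-D3(BJ)/def2-SVP. In the calculation, the step has a 33.4 kcal/mol barrier in electronic energy above the reactant at its lowest located minimum at B3LYP-D3(BJ)/def2-SVP in the gas phase. I change the basis set and keep everything else. That single point gives a 31.9 kcal/mol barrier in electronic energy above the reactant at its lowest located minimum at B3LYP-D3(BJ)/6-31G(d)//B3LYP-D3(BJ)/def2-SVP in the gas phase. Now I change functional and basis set in one move. This single point comes out with a 37.7 kcal/mol barrier in electronic energy above the reactant at its lowest located minimum at PBE0-D3(BJ)/def2-TZVP//B3LYP-D3(BJ)/def2-SVP in the gas phase. One level remains. There I find a 38.5 kcal/mol barrier in electronic energy above the reactant at its lowest located minimum at ωB97X-D/def2-TZVP//B3LYP-D3(BJ)/def2-SVP in the gas phase.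

Now I turn to the products, in the same order of levels. I start with a 9.4 kcal/mol reaction energy in electronic energy between the separate, relaxed molecules of the two sides at B3LYP-D3(BJ)/def2-SVP in the gas phase. The change of basis set brings a 9.6 kcal/mol reaction energy in electronic energy between the separate, relaxed molecules of the two sides at B3LYP-D3(BJ)/6-31G(d)//B3LYP-D3(BJ)/def2-SVP in the gas phase. The next single point has a 15.8 kcal/mol reaction energy in electronic energy between the separate, relaxed molecules of the two sides at PBE0-D3(BJ)/def2-TZVP//B3LYP-D3(BJ)/def2-SVP in the gas phase. The remaining one has an 8.1 kcal/mol reaction energy in electronic energy between the separate, relaxed molecules of the two sides at ωB97X-D/def2-TZVP//B3LYP-D3(BJ)/def2-SVP in the gas phase.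

That leaves my third question, and I take the barriers once more, level by level. For the change of basis set, going from B3LYP-D3(BJ)/def2-SVP to B3LYP-D3(BJ)/6-31G(d)//B3LYP-D3(BJ)/def2-SVP, in electronic energy in the gas phase, lowers the barrier, counted from the reactant at its lowest located minimum, by 1.5 kcal/mol. Then, going from B3LYP-D3(BJ)/def2-SVP to PBE0-D3(BJ)/def2-TZVP//B3LYP-D3(BJ)/def2-SVP, in electronic energy in the gas phase, raises the barrier, counted from the reactant at its lowest located minimum, by 4.3 kcal/mol. Finally, going from B3LYP-D3(BJ)/def2-SVP to ωB97X-D/def2-TZVP//B3LYP-D3(BJ)/def2-SVP, in electronic energy in the gas phase, raises the barrier, counted from the reactant at its lowest located minimum, by 5.1 kcal/mol.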